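Let us put the step on the board and look at it for a moment: `C[N+:8](=[CH2:4])[CH2-:1].Clc1cccc([C:7]#[CH:9])c1>>C[N:8]1[CH2:4][CH:9]=[C:7](c2cccc(Cl)c2)[CH2:1]1`. The forecaster thought at once of a very reactive dipole adding across the triple bond of an aryl alkyne. The step drawn here, read from left to right, is a 1,3-dipolar cycloaddition of an azomethine ylide to an alkyne. Partner A is `[CH2:4]=[N+:8]([CH2-:1])C`, which bears C1, C4 and N8, and partner B is `[CH:9]#[C:7]c1cccc(Cl)c1`, which bears C7 and C9.

We read the drawing slowly. N8 carries a methyl group and stands between the two carbon ends, C1 and C4. On the left, N8 has a formal plus charge and C1 a formal minus charge. C7 carries the ring with chlorine at the meta position, and C9 carries a hydrogen. C4-C9 forms and C1-C7 forms, and a five-membered ring closes. That ring holds N8, C4, C9, C7 and C1, and on the right no formal charge remains. C9-C7 drops to a double bond, and C4-N8 drops to a single bond.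

The forecaster thought the two carbon ends of the ylide equivalent, and it reasoned that the alkyne should decide how the new bonds differ. The forecaster reasoned that the aryl group on C7 should polarize the triple bond. It reasoned that C9 should carry the larger coefficient in the accepting orbital of the alkyne. It argued that C9 should also be the more open site, and that C7 should be shielded by the ring. C4-C9 was expected to be noticeably more advanced than C1-C7 at the transition state.

The forecaster reasoned that the step should release a great deal of energy because two sigma bonds would replace two pi bonds and the charge separation would vanish. It expected a small electronic barrier. It reasoned that merging two molecules into one would cost entropy at room temperature, and it expected that cost to lift the free-energy barrier above the electronic one. It expected an early transition state from that release of energy and from the high-lying donor orbital of the ylide, with both forming bonds still long. The forecaster concluded with one figure for the barrier and a length for each forming bond.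

Now we open the calculation and take things in turn: the geometry, then the electrons, then the energies. The saddle point has a single imaginary frequency of 223i cm-1. Along the path the bonds change in one stage. Looking at the motion across the saddle, C4-C9 makes up 70% of the stretching of the two forming bonds in the imaginary mode, and C1-C7 makes up 30% of the stretching of the two forming bonds in the imaginary mode.

We take the forming bonds one at a time, beginning at the carbon that carries the hydrogen. The optimised structure has C4-C9 measuring 2.47 Å at the transition state, and the forecast of 2.22 Å for C4-C9 was 0.25 Å too short. Across the ring we meet C1-C7 measuring 2.67 Å, and the forecast of 2.48 Å for C1-C7 was 0.19 Å too short. For scale, the finished ring has C4-C9 measuring 1.50 Å at the product end of the path and C1-C7 measuring 1.51 Å.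

Next we ask how far the electrons have moved, and a word on terms comes first: bond orders are Wiberg bond orders in the IAO basis and charges are IAO charges, at B3LYP-D3(BJ)/def2-SVP. The forming bonds stand at C4-C9 with a bond order of 0.21 at the transition state and C1-C7 with a bond order of 0.13. The bonds present from the start carry C9-C7 with a bond order of 2.62, C4-N8 with a bond order of 1.33 and N8-C1 with a bond order of 1.40. C4-C9 has made 17% of its change in bond order, and C1-C7 has made 11% of its change in bond order. The two forming bonds have made 14% of their change in bond order on average, with a synchronicity of 0.77 at the transition state. On the place of the saddle point along the path, the blind forecast that the transition state would be early holds: the transition state is early.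

On the frontier orbitals, the gap from the HOMO of partner A to the LUMO of partner B at B3LYP-D3(BJ)/def2-SVP, 2.8 eV, is smaller than the gap from the HOMO of partner B to the LUMO of partner A at B3LYP-D3(BJ)/def2-SVP, 6.7 eV. Partner A has given up 0.18 e of charge at the transition state, and partner B has taken up 0.18 e of charge at the transition state.

Before we speak of energies, we fix the convention: energies are given in free energy (harmonic, 1 M) at ωB97M-V/def2-TZVP//B3LYP-D3(BJ)/def2-SVP in the gas phase and a barrier is counted from the separated molecules, unless something else is named. The electronic distortion energy of partner A at B3LYP-D3(BJ)/def2-SVP in the gas phase, 3.0 kcal/mol, and that of partner B, 4.0 kcal/mol, are about the same. Against these stands an electronic interaction energy of -11.6 kcal/mol between the two distorted partners at the transition state at B3LYP-D3(BJ)/def2-SVP in the gas phase. Across the whole step the calculation gives a reaction energy of -71.0 kcal/mol at ωB97M-V/def2-TZVP//B3LYP-D3(BJ)/def2-SVP in the gas phase, in free energy (harmonic, 1 M), between the separate, relaxed molecules of the two sides. That leaves the height of the saddle point, where we find a barrier of 10.0 kcal/mol at ωB97M-V/def2-TZVP//B3LYP-D3(BJ)/def2-SVP in the gas phase, in free energy (harmonic, 1 M), above the separated molecules. The blind forecast of 19.0 kcal/mol for the barrier in free energy (harmonic, 1 M) above the separated molecules at ωB97M-V/def2-TZVP//B3LYP-D3(BJ)/def2-SVP in the gas phase was 9.0 kcal/mol too high.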